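The bonds to make and break can be read from `N#Cc1cccc(-c2ccc[c:6]([N+:8]#[C-:3])c2)c1>>N#Cc1cccc(-c2ccc[c:6]([C:3]#[N:8])c2)c1`: C6-C3 forms, and C6-N8 breaks. The step drawn here, read from left to right, is a rearrangement of an isocyanide to a nitrile.

Take the left side of the arrow. The starting material, `[C-:3]#[N+:8][c:6]1cccc(-c2cccc(C#N)c2)c1`, is a biphenyl: two six-membered benzene rings joined by a single bond between ring carbons. One ring carries the isocyano group, the other a cyano group. In the isocyano group the ring carbon C6 is bonded to N8, N8 carries a formal plus charge, and C3 at the outer end carries a formal minus charge, with a triple bond drawn between N8 and C3.

Now the right side. The product, `N#Cc1cccc(-c2ccc[c:6]([C:3]#[N:8])c2)c1`, has the same atoms and the same biphenyl skeleton. C6 is bonded to C3, and N8 is the terminal atom, with no bond to the ring. A triple bond is drawn between C3 and N8 on this side too, and the formal charges are gone. The group has been turned end for end on its ring carbon. Both C6-C3 and C6-N8 run from the same atom, C6, to the two ends of one group.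

What stands at the reacting atoms? C6 is an aromatic ring carbon, and its two ring neighbours each hold a hydrogen, so neither position next to C6 carries a substituent. The one other substituent on that ring is the second aryl ring, attached meta to C6, with a single ring carbon bearing hydrogen between the two points of attachment. C3 and N8 carry nothing beyond each other and their bond to C6. The second ring holds its cyano group meta to the bond between the rings, and none of that group's bonds are among those that change. The product therefore has two cyano groups, each meta to the bond between the rings, and its two halves are drawn alike.

A bond's progress is the share made of its change in Wiberg bond order from end to end of the path; the energies, electronic, in the gas phase, at B3LYP-D3(BJ)/def2-SVP, count from the minimum at the reactant end of the path. 42.2 kcal/mol is the barrier, -19.1 kcal/mol the reaction energy. At the saddle point C6-C3 measures 1.64 Å (bond order 0.68) and C6-N8 measures 1.78 Å (bond order 0.45). At the saddle point the two forming and breaking bonds have come 60% of their way on the mean; its class, 195 steps computed alike, has a median of 61%, with eight of ten from 53% to 62%: this step lies inside that span. Its class beside two others computed alike, in the order of their median reaction energies; each gives that median and the median of how far the bonds have come at the saddle points: 205 steps of the kind a 1,3-dipolar cycloaddition of a nitrile sulfide to an alkyne: -75.4 kcal/mol, 18%; this step's own class, 195 steps: -19.3 kcal/mol, 61%; 333 steps of the kind a cheletropic loss of carbon monoxide from a cyclic ketone to a diene: +28.4 kcal/mol, 58%. In this step's class the bonds have come within 8 points of the class's median in eight of ten or more of the steps: so much to allow for on a next step of the class.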